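`C1C[C:3]([CH3:6])=[C:2]([C:9](C2CC2)=[O:1])C1`

Notes to self on this step. On the left, C3 carries a methyl group whose carbon is C6, and that methyl holds H6, the hydrogen that moves. C3 is double-bonded to C2, and C2 carries the carbonyl carbon C9. C9 has O1 as its oxygen and a cyclopropyl group as its other substituent. C2 and C3 both belong to the carbocycle. The carbocycle in the drawing has five ring atoms.

Drawn out, the step is `C1C[C:3]([CH3:6])=[C:2]([C:9](C2CC2)=[O:1])C1>>C1C[C:3](=[CH2:6])/[C:2](=[C:9](/C2CC2)[OH:1])C1`.

Reading across the arrow, H6-O1 forms and H6-C6 breaks. C6-C3 rises to a double bond, C3-C2 drops to a single bond, C2-C9 rises to a double bond and C9-O1 drops to a single bond, so the right-hand side has a terminal methylene on C3 and a hydroxyl group on C9. The step drawn here, read from left to right, is a [1,5] sigmatropic shift of hydrogen from a methyl group, cis to the carbonyl group, to the oxygen of an enone or enal, giving a dienol.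

From these structures alone, one would expect the hydrogen to cross through one cyclic transition state with no intermediate on the way. The forecaster reasoned that breaking the carbon-hydrogen bond and forming the oxygen-hydrogen bond would be a single synchronous motion. The forecaster judged the methyl carbon-hydrogen bond strong and the oxygen a modest acceptor, so the barrier should be high. It also thought that trading a ketone for a less stable enol would raise the barrier further. The forecaster argued that the dienol should lie clearly above the ketone in energy, and that the transition state should therefore be late, with the hydrogen closer to oxygen than to carbon.

Now the path itself. For all the energies below: the setting, unless another is named: electronic energy, B3LYP-D3(BJ)/def2-SVP, the gas phase, with a barrier measured from the minimum at the reactant end of the path. By bond order is meant the Wiberg bond order in the IAO basis, by charge the IAO charge.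

Start with H6 and its two partners, C6 and O1. 3% of the way along the stretch of the path in which the bonds change, the electronic energy at B3LYP-D3(BJ)/def2-SVP in the gas phase lies 9.9 kcal/mol above the minimum at the reactant end of the path; H6-O1 measures 1.82 Å (bond order 0.05), H6-C6 measures 1.10 Å (0.88).

Where does the transition state lie? The transition state lies at 42% of the stretch of the path in which the bonds change.

Taking that saddle, the calculation finds a barrier that comes to 32.5 kcal/mol in electronic energy above the minimum at the reactant end of the path at ωB97M-V/def2-TZVP//B3LYP-D3(BJ)/def2-SVP in the gas phase. The path itself carries a barrier that comes to 29.5 kcal/mol in electronic energy above the minimum at the reactant end of the path at B3LYP-D3(BJ)/def2-SVP in the gas phase. The blind forecast of 41.0 kcal/mol for the barrier in electronic energy above the minimum at the reactant end of the path at B3LYP-D3(BJ)/def2-SVP in the gas phase was 11.5 kcal/mol too high.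

Do H6-C6 and H6-O1 change together or one after the other? At the transition state, H6-C6 and H6-O1 are about equally far along. H6-C6 reaches half of its change at 39% of the stretch of the path in which the bonds change, and H6-O1 reaches half of its change at 41% of that stretch. The blind forecast that the two bonds would change together along the path is left without a verdict here.

How far along is the saddle in bond order? The blind forecast that the transition state would be late does not hold: the two forming and breaking bonds have made 55% of their change in bond order at the transition state, on average: by that measure (under 40% early, over 60% late) it is central; where it lies on the way, in per cent of the stretch, is another measure.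

The blind forecast that the path would run in one stage holds: the path runs in one stage.

Beyond the saddle, keep watching C6 and O1 around H6. 50% of the way along the stretch of the path in which the bonds change, the electronic energy at B3LYP-D3(BJ)/def2-SVP in the gas phase lies 27.8 kcal/mol above the minimum at the reactant end of the path; H6-O1 measures 1.10 Å (bond order 0.58), H6-C6 measures 1.54 Å (0.27).

The point at 50% of that stretch is not the path's end: its energy stands 13.1 kcal/mol above the minimum at the product end of the path. The step as a whole comes with a reaction energy that comes to 14.7 kcal/mol in electronic energy between the minima at the two ends of the path at B3LYP-D3(BJ)/def2-SVP in the gas phase.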